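How high is the barrier for this motion? Before any answer, look at the drawing: `[NH:7](C[C@H]1[CH2:2][N:6]([CH2:5]CC1)[C:1]([C@@H:3]1COC(=O)[N:4]1Cc1ccc(C)cc1)=[O:8])C(=O)OC(C)(C)C`. The source of both energies and geometries is a neural network potential, OrbMol v2. Find C1 first, the carbonyl carbon: it carries O8 and is bonded to C3 on one side and to N6 on the other. What happens here is a rotation around the bond from carbon to nitrogen of a tertiary amide.

What sits on that axis? On the nitrogen end you have a piperidine ring, with N6 as a ring member and the methylene carbons C2 and C5 as its ring neighbours. The ring atom beyond C2 bears a side arm: a methylene group, then a carbamate nitrogen that holds H7 and a tert-butyl ester. On the carbonyl end you have C3, a member of an oxazolidinone ring. C3 is bonded to N4, and N4 carries a para-methylbenzyl group. Start and end are drawn alike, with every bond kept.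

What does the drawing leave open? It does not tell you how the ring carbons pass O8, what happens at N6, or where the side arm travels. Take these in turn.

Which ring carbon faces O8? Before the turn C2 stands on the side of O8, and after the turn C5 does. And between those two forms? At the saddle point C2 and C5 straddle the carbonyl plane and lean toward O8. Can you follow this in angles? The dihedral angle O8-C1-N6-C5 passes from about -170° before the turn to 59° at the saddle point and to about 0° after the turn. The dihedral angle O8-C1-N6-C2 moves from about 0° before the turn to -65° in the transition structure and to about 165° after the turn.

Does the axis itself change? Before the turn C1-N6 is 1.35 Å, at the transition state 1.43 Å, after the turn 1.36 Å. What becomes of N6? The total of the bond angles around N6 is 360° before the turn, about 335° in the transition state and 358° after the turn. And the carbonyl? C1-O8 measures 1.20 Å at the saddle point, against 1.23 Å before the turn and 1.22 Å after the turn.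

Does the oxazolidinone end take part? A turn about C3-C1 comes with the motion. The torsion N4-C3-C1-O8 reads -165° at the saddle, against about 115° before the turn and about -70° after the turn. Where does the side arm go? The distance H7···O8 moves from 2.3 Å through 5.6 Å in the transition state to 6.2 Å.

Now return to the opening question: how high is it? Gas-phase electronic energy is meant, measured from the starting form. On this path the turn passes over a 19.7 kcal/mol barrier. The path started from a single initial conformer. Counted from the start, the final form is 6.2 kcal/mol higher. OrbMol v2 approximates ωB97M-V in def2-TZVPD. From the final form, the path presents a barrier of 13.5 kcal/mol for the way back. Only one of the two paths over the top was computed.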